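The oxazol-2-yl member: `O=[S:4]1(=O)[CH2:5][CH:3]=[CH:7][C@H:6]1c1ncco1>>O=[S:4]=O.c1coc(/[CH:6]=[CH:7]\[CH:3]=[CH2:5])n1`

The 3-fluorophenyl member: `O=[S:4]1(=O)[CH2:5][CH:3]=[CH:7][C@@H:6]1c1cccc(F)c1>>O=[S:4]=O.Fc1cccc(/[CH:6]=[CH:7]\[CH:3]=[CH2:5])c1`

The pair shown is made of two reactions of a single class: from left to right as drawn, a cheletropic loss of sulfur dioxide from a 3-sulfolene to a diene each time.

The single change between the two structures is the group on C6: an oxazol-2-yl ring in the oxazol-2-yl member, a 3-fluorophenyl ring in the 3-fluorophenyl member. Left-hand side of each: one molecule, a five-membered ring of S4, C5, C3, C7 and C6, with two oxygens on S4 and a carbon-carbon double bond between C3 and C7. Right-hand side of each: two molecules, sulfur dioxide and an open-chain diene running C5, C3, C7, C6. C5-S4 breaks and C6-S4 breaks, so the ring is open on the right. C5-C3 rises to a double bond. C7-C6 rises to a double bond. C3-C7 drops to a single bond. The group sits directly on C6 on both sides, so on an atom whose bonds change. On the left, C6 holds S4, C7, the group and one hydrogen. On the right, C6 is an end carbon of the diene, double-bonded to C7. The oxazol-2-yl ring is attached to C6 through the carbon between its oxygen and nitrogen. The 3-fluorophenyl ring is attached through a ring carbon, and its fluorine stands further off, two ring atoms away from that carbon.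

Only the medium changes; the reaction energies stay electronic and at B3LYP-D3(BJ)/def2-SVP; reaction energies are ranked with their signs, the more negative being the lower, and not ranked at 1.0 kcal/mol or less apart; right-hand side less left-hand side, taken between the separate, relaxed molecules of the two sides: that is either member's reaction energy; the structures of reactants and products were optimised once, in the gas phase, and both media use them.

The oxazol-2-yl member has a reaction energy of 0.9 kcal/mol in the gas phase, the 3-fluorophenyl member one of 6.3 kcal/mol: a difference of 5.4 kcal/mol, and the oxazol-2-yl member lies lower.

The reaction energies in a conductor-like polarizable continuum model of toluene are 2.8 kcal/mol (the oxazol-2-yl member) and 8.1 kcal/mol (the 3-fluorophenyl member); the difference comes to 5.3 kcal/mol, and the lower value belongs to the oxazol-2-yl member.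

The 3-fluorophenyl member's reaction energy less the oxazol-2-yl member's equals the energy of an exchange on paper, in which the 3-fluorophenyl member's reaction runs forwards and the oxazol-2-yl member's backwards.

Putting the conductor-like model of toluene in place of the gas phase shifts the oxazol-2-yl member's reaction energy by +1.9 kcal/mol and the 3-fluorophenyl member's by +1.8 kcal/mol: the difference goes from +5.4 kcal/mol to +5.3 kcal/mol, a change of 0.1 kcal/mol.

In this class, where 365 pairs of 285 reactions are counted, the median shift of a reaction energy is 1.7 kcal/mol in size, the median change of a difference 0.2 kcal/mol; eight in ten differences change by 0.5 kcal/mol or less; a lower member is named in the gas phase in 269 pairs; in the conductor-like model of toluene that member stays lower in 262, gives way in none, and the call is too close in 7; that count includes this pair.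

In the case of one more pair from this class, take the difference as it stands in the gas phase and use that value in the conductor-like model of toluene: eight pairs out of ten stay within 0.5 kcal/mol; the lower member stays the lower in 262 of 269 pairs that can be ranked; the 0.2 kcal/mol of a difference compares with 1.7 kcal/mol for a reaction energy on its own: at least double; the accuracy of the continuum model is not what these counts test.

For this pair the rule is off by 0.1 kcal/mol, a miss within the 0.5 kcal/mol that covers eight pairs in ten; the ranking is the same both times: the oxazol-2-yl member lies lower in the gas phase and in the conductor-like model of toluene.

How often such an estimate holds was counted on some computed cases of the class; for further cases it may hold less often.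

The gas-phase reaction energies are better taken from ωB97M-V/def2-TZVP, which on the same geometries gives +11.9 kcal/mol for the oxazol-2-yl member and +15.9 kcal/mol for the 3-fluorophenyl member.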